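The forecaster saw two drawn molecules, the list of bonds that change, and the name of the method. It saw no geometry, no energy and no orbital. The whole reaction is `COC(=O)C[N+:1](=[CH2:7])[O-:2].CO[C:9]#[CH:3]>>COC(=O)C[N:1]1[CH2:7][CH:3]=[C:9](OC)[O:2]1`, and partner A is `[CH2:7]=[N+:1]([O-:2])CC(=O)OC`, which bears N1, O2 and C7, and partner B is `[CH:3]#[C:9]OC`, which bears C3 and C9. As drawn, N1 carries a formal positive charge, O2 a formal negative one, and C7 is a methylene end with no further group on it. C9 bears the methoxy group and C3 is the terminal carbon of the triple bond. C7-C3 forms and O2-C9 forms, so a ring closes.

What would the forming bonds look like at the saddle point? The forecaster reasoned that C7 should be the electrophilic end of partner A and O2 its nucleophilic end. It thought the methoxy group would push electron density onto C3 and would leave C9 poor in electrons. The forecaster judged the contact of C3 with C7 to be the stronger of the two pairings, and it expected that bond to be the shorter one. The oxygen end was expected to stay longer, because the forecaster thought O2 a poorer donor and C9 shielded by its own methoxy group.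

How high would the barrier be? The forecaster argued that the free methylene end should cost nothing extra at C7. It reasoned that the ester-bearing group on N1 would lower the acceptor orbital of partner A toward an electron-rich alkyne. An alkyne was expected to be more costly to bend than an alkene, but the forecaster thought the donor-acceptor pairing would make up for that.

Where on the path would the saddle point lie? With long forming bonds and a strongly exothermic product in mind, the forecaster expected an early one.

Now the geometry. The reacting atoms form a ring of five at the saddle point, and the optimised structure has C7-C3 at 2.21 Å at the transition state. On this carbon-carbon distance, the forecast of 2.20 Å for C7-C3 is 0.01 Å shorter than the calculated value and counts as a hit.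

The other closing contact comes next: the same structure shows O2-C9 at 2.29 Å. The forecast of 2.45 Å for O2-C9 is 0.16 Å longer than the calculated value.

Then the position on the path. A word on terms: by bond order is meant the Wiberg bond order in the IAO basis, by charge the IAO charge, at B3LYP-D3(BJ)/def2-SVP. In the calculation, C7-C3 has made 30% of its change in bond order at the transition state, and O2-C9 has made 22% of its change in bond order. As to where that places the saddle point, the blind forecast that the transition state would be early holds: the transition state is early.

The energy remains. The convention is this: unless something else is named, an energy here is an electronic energy at ωB97M-V/def2-TZVP on geometries from B3LYP-D3(BJ)/def2-SVP in the gas phase, and a barrier is counted from the separated molecules. The geometry method itself yields a barrier in electronic energy above the separated molecules at B3LYP-D3(BJ)/def2-SVP in the gas phase that comes to 2.5 kcal/mol. The calculation finds a barrier in electronic energy above the separated molecules at ωB97M-V/def2-TZVP//B3LYP-D3(BJ)/def2-SVP in the gas phase that comes to 8.7 kcal/mol. For the height of the climb, the blind forecast of 14.0 kcal/mol for the barrier in electronic energy above the separated molecules at ωB97M-V/def2-TZVP//B3LYP-D3(BJ)/def2-SVP in the gas phase lies 5.3 kcal/mol over the calculated value.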